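How close does a forecast made from the structures alone come to the calculation for `[OH:8][CH3:1].C=[C:6](C)[N:2](N)N>>[O:8]=[CH2:1].N[NH:2]N.C=[CH:6]C`?

The first thing the forecaster pictured on seeing the structures was one cyclic transfer of two hydrogens. Follow the atoms with me. Partner A is `[CH3:1][OH:8]`, which bears C1, H8, O8 and H1, and partner B is `C=[C:6](C)[N:2](N)N`, which bears N2 and C6. In the first molecule C1 carries H1 and O8 carries H8. In the second, C6 carries a methyl group, a methylene end and N2, and N2 carries two further nitrogens. Two bonds form: H1-C6 and H8-N2. Three bonds break: C1-H1, O8-H8 and N2-C6. C1-O8 rises to a double bond, and the reacting atoms form a ring of six atoms at the transition state. Two molecules go in and three come out.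

Now let us walk through the forecaster's reasoning. The forecaster reasoned that H1 would travel like a hydride and H8 like a proton. The forecaster judged partner A a poor hydride donor because its carbon-hydrogen bond was strong. The forecaster expected that hydride half to dominate the barrier. It reasoned that a cyclic transfer joined to the cleavage of a heavy-atom bond would need activation of its own, and it guessed a figure for the barrier on those terms. The forecaster reasoned that H1 would stand midway between C1 and C6, and it guessed a length for the forming H1-C6 bond to match. The forecaster thought that a proton moving from oxygen to nitrogen would go easily, so it expected H8 to be further along, and it guessed a length for O8-H8. The forecaster concluded that the transition state as a whole would be central.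

With that in mind, we can turn to the calculation, and the height of the climb comes up for discussion here. The level is ωB97M-V/def2-TZVP//B3LYP-D3(BJ)/def2-SVP in the gas phase and the energies are given in electronic energy, unless something else is named; a barrier is counted from the separated molecules. The calculation says that the barrier in electronic energy above the separated molecules in the gas phase, always with the saddle point and the minima on both sides as optimised at B3LYP-D3(BJ)/def2-SVP, comes to 56.9 kcal/mol at B3LYP-D3(BJ)/def2-SVP, 66.9 kcal/mol at M06-2X/def2-TZVP and 67.3 kcal/mol at ωB97M-V/def2-TZVP. The blind forecast of 45.0 kcal/mol for the barrier in electronic energy above the separated molecules at ωB97M-V/def2-TZVP//B3LYP-D3(BJ)/def2-SVP in the gas phase lies 22.3 kcal/mol under the calculated value. Between the two sides of the equation stands a reaction energy of 20.4 kcal/mol in electronic energy between the separate, relaxed molecules of the two sides at ωB97M-V/def2-TZVP//B3LYP-D3(BJ)/def2-SVP in the gas phase.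

Next, what does it cost to bring the two partners into shape? The electronic distortion energy of partner A at B3LYP-D3(BJ)/def2-SVP in the gas phase, 107.3 kcal/mol, is larger than that of partner B, 41.6 kcal/mol. Against that cost stands an electronic interaction energy of -92.1 kcal/mol between the two distorted partners at the transition state at B3LYP-D3(BJ)/def2-SVP in the gas phase.

Let us look at the geometry of the saddle point, one bond at a time. Take the carbon-hydrogen bond forming at C6. The optimised structure has an H1-C6 distance of 1.27 Å at the transition state. The forecast of 1.50 Å for H1-C6 is 0.23 Å longer than the calculated value. On the oxygen side the path starts from an O8-H8 distance of 0.98 Å at the reactant end of the path and arrives at an O8-H8 distance of 1.49 Å at the transition state. The forecast of 1.25 Å for O8-H8 is 0.24 Å shorter than the calculated value. The remaining distances there are an H8-N2 distance of 1.09 Å, a C1-H1 distance of 1.54 Å and an N2-C6 distance of 1.57 Å.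

The saddle point carries a single imaginary frequency of 712i cm-1. Which motions make up that mode? Of the stretching of the several forming and breaking bonds in the imaginary mode, C1-H1 makes up 50%, and of the stretching of the several forming and breaking bonds in the imaginary mode, H1-C6 makes up 32%.

One question remains, and it concerns the look of the saddle point as a whole. By bond order is meant the Wiberg bond order in the IAO basis, by charge the IAO charge, at B3LYP-D3(BJ)/def2-SVP. H1-C6 stands at 62% of its change in bond order at the transition state, and N2-C6 stands at 23% of its change in bond order. The several forming and breaking bonds have made 61% of their change in bond order on average. The blind forecast that the transition state would be central does not hold: this is a late transition state.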